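In the reaction as drawn, `C[C:4](=[O:1])/[C:7](N)=[CH:5]/O>>C[C:4]1=[C:7](N)[CH:5](O)[O:1]1`, a methyl group and the carbonyl oxygen O1 sit on C4, an amino group sits on the neighbouring C7, and C5, joined to C7 by a double bond, bears a hydroxyl group and one hydrogen. The steps of one class all share one pattern of changing bonds between the same elements; in this step a carbon-oxygen bond forms, a carbon-carbon single bond becomes a double bond, a carbon-carbon double bond becomes a single bond and a carbon-oxygen double bond becomes a single bond; the members are steps that start from one molecule, taken from a public data set and computed anew. Membership goes by the changing bonds and by which of them share an atom, not by what else the molecule bears; the largest member has 9 non-hydrogen atoms.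

The reactant is an open chain of four carbons. It is a methyl ketone whose carbonyl carbon C4 is attached to an alkene carbon, which makes it a conjugated enone. The hydroxyl group on C5 also makes that alkene an enol, and the amino group on C7 makes it an enamine. The atoms O1, C4, C7 and C5 stand in a row, joined by double, single and double bonds in turn. The step joins the two ends of this row: C5-O1 forms. Along the row, C7-C5 drops to a single bond, C4-C7 rises to a double bond and C4-O1 drops to a single bond. At the saddle point the reacting atoms form a ring of four atoms. New in the product is a ring of one oxygen and three carbons with a double bond in it, and C5 is now a hemiacetal carbon, carrying O1, the hydroxyl group and its hydrogen.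

The geometries come from B3LYP-D3(BJ)/def2-SVP; the barriers, electronic energies in the gas phase, count from the minimum at the reactant end of the path. This step's barrier reads 44.5 kcal/mol at B3LYP-D3(BJ)/def2-SVP and 42.3 kcal/mol at ωB97M-V/def2-TZVP, a move by -2.2 kcal/mol. That move has a median of -2.1 kcal/mol in its class (123 steps computed alike) and runs from -4.3 kcal/mol to -0.6 kcal/mol in eight of ten: this step lies inside that span. The class's median move, -2.1 kcal/mol, is smaller than the allowance, so it is the allowance that counts; what carries over to a next step computed alike is the barrier at B3LYP-D3(BJ)/def2-SVP plus the class's median, with an allowance of 2.2 kcal/mol, as an estimate of the barrier at ωB97M-V/def2-TZVP: the sum lay that near in eight of ten or more of the steps counted. With nothing added this step's barriers at B3LYP-D3(BJ)/def2-SVP and at ωB97M-V/def2-TZVP lie 2.2 kcal/mol apart; with the median added the sum reads 42.4 kcal/mol and misses by 0.1 kcal/mol: within the allowance. This step belongs to the 123 steps counted.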